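`O[CH3:2].C[C:6](C)(C)[CH:9]=O`

Start with the bonds to be made and broken, C6-H2, C9-C2, C2-H2 and C6-C9, in `O[CH3:2].C[C:6](C)(C)[CH:9]=O>>C[CH:6](C)C.O=[CH:9][CH2:2]O`. In this step a carbon-carbon bond forms, a carbon-hydrogen bond forms, a carbon-carbon bond breaks and a carbon-hydrogen bond breaks; the steps of its class, steps that start from two molecules, taken from a public data set and computed anew, all share this pattern of bonds between the same elements. Of a structure only the changing bonds, and which of them have an atom in common, decide on membership; 10 non-hydrogen atoms is the largest member's size. What are the two molecules you begin with? The first, `[CH3:2]O`, is methanol: its carbon, C2, carries a hydroxyl group and three hydrogens, and H2 is one of those three. The second, `C[C:6](C)(C)[CH:9]=O`, is pivalaldehyde: C9 is the aldehyde carbon, with a double bond to oxygen and one hydrogen, and its neighbour C6 carries three methyl groups. What has to happen at the reacting atoms? C2-H2 breaks and C6-H2 forms, which hands H2 from C2 to C6. C6-C9 breaks and C9-C2 forms, which hands C9 from C6 to C2. At the saddle point the reacting atoms C2, H2, C6 and C9 form a ring of four atoms. And what is new in the products? In `C[CH:6](C)C`, isobutane, C6 now bears the former H2 beside its three methyl groups. In `O=[CH:9][CH2:2]O`, glycolaldehyde, the new bond is C9-C2, and C2 now bears two hydrogens, its hydroxyl group and the aldehyde carbon. Barriers from the separated molecules, in electronic energy, in the gas phase, on geometries optimised at B3LYP-D3(BJ)/def2-SVP. 73.9 kcal/mol at M06-2X/def2-TZVP, 75.3 kcal/mol at ωB97M-V/def2-TZVP: this step's barrier moves by +1.4 kcal/mol between the two. Of its class 86 steps are computed alike: for them that move has a median of +1.5 kcal/mol, and eight of ten lie between +0.8 kcal/mol and +1.9 kcal/mol: this step lies inside that span. For a next step of this class computed alike, add the class's median to its barrier at M06-2X/def2-TZVP and allow 0.7 kcal/mol either way for the barrier at ωB97M-V/def2-TZVP: the sum lay that near in eight of ten or more of the steps counted. With nothing added this step's barriers at M06-2X/def2-TZVP and at ωB97M-V/def2-TZVP lie 1.4 kcal/mol apart; the sum with the median, 75.4 kcal/mol, is 0.1 kcal/mol off, within the allowance. This step is one of the 86 steps counted.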